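The ring of atoms in which the bonds change is the place to start in `CC(C)/[CH:8]=[S+:3]/[O-:6].C[C:7](C(=O)C(F)(F)F)=[CH2:5]>>CC(C)[C@@H:8]1[S:3][O:6][CH2:5][C@:7]1(C)C(=O)C(F)(F)F`: at the saddle point it has five members, C8, S3, O6, C5 and C7. As drawn, from left to right, this step is a 1,3-dipolar cycloaddition of a sulfine (a thiocarbonyl oxide) to an alkene.

In the drawn structures, C8 carries an isopropyl group and one hydrogen, S3 bears the formal positive charge and O6 the formal negative one. C7 holds a methyl group and a trifluoroacetyl group, and C5 is a methylene end. Two bonds form, C8-C7 and O6-C5. C8-S3 drops to a single bond, and C7-C5 drops to a single bond. The drawn product carries no formal charges, and its five-membered ring has sulfur bonded to oxygen.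

The transition state is endo, and in it the carbonyl of the trifluoroacetyl group is s-cis to the reacting C7-C5 double bond. This saddle point and the minima on both sides were optimised at B3LYP-D3(BJ)/def2-SVP in the gas phase; each further level discussed here is a single point on those optimised structures. How high does the saddle point stand above the starting molecules? How high does it stand above the complex of the two partners? And what barrier and what reaction energy does each further level give for these structures?

For these questions a convention is needed: what follows is electronic energy at B3LYP-D3(BJ)/def2-SVP in the gas phase wherever nothing else is named, with each barrier counted from the separated molecules. The step has a barrier in electronic energy above the separated molecules at B3LYP-D3(BJ)/def2-SVP in the gas phase that comes to 0.5 kcal/mol. Turning to the complex, the calculation finds a barrier in electronic energy above the complex of the two partners at B3LYP-D3(BJ)/def2-SVP in the gas phase that comes to 9.5 kcal/mol. Counted from the complex of the two partners the barrier in electronic energy at B3LYP-D3(BJ)/def2-SVP in the gas phase is 9.0 kcal/mol higher than counted from the separated molecules. Keep basis-set superposition in mind: with a double-zeta basis, partners that sit close use each other's basis functions, so the complex and the saddle point both come out a few kcal/mol too low relative to the separated molecules.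

What of the energy change over the whole step? The reaction as drawn comes with a reaction energy in electronic energy between the separate, relaxed molecules of the two sides at B3LYP-D3(BJ)/def2-SVP in the gas phase that comes to -38.8 kcal/mol.

Now the single points. The next level taken up is B3LYP/6-31G(d), which assigns the step a barrier in electronic energy above the separated molecules at B3LYP/6-31G(d)//B3LYP-D3(BJ)/def2-SVP in the gas phase that comes to 13.0 kcal/mol. For the reaction as drawn, the same single points yield a reaction energy in electronic energy between the separate, relaxed molecules of the two sides at B3LYP/6-31G(d)//B3LYP-D3(BJ)/def2-SVP in the gas phase that comes to -24.2 kcal/mol. Set against B3LYP-D3(BJ)/def2-SVP, B3LYP/6-31G(d)//B3LYP-D3(BJ)/def2-SVP raises the barrier, counted from the separated molecules, by 12.5 kcal/mol, both in electronic energy in the gas phase.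

The remaining level is M06-2X/6-311+G(d,p), which assigns the step a barrier in electronic energy above the separated molecules at M06-2X/6-311+G(d,p)//B3LYP-D3(BJ)/def2-SVP in the gas phase that comes to 6.7 kcal/mol. Its single points give the reaction as drawn a reaction energy in electronic energy between the separate, relaxed molecules of the two sides at M06-2X/6-311+G(d,p)//B3LYP-D3(BJ)/def2-SVP in the gas phase that comes to -41.7 kcal/mol. Set against B3LYP-D3(BJ)/def2-SVP, M06-2X/6-311+G(d,p)//B3LYP-D3(BJ)/def2-SVP raises the barrier, counted from the separated molecules, by 6.2 kcal/mol, both in electronic energy in the gas phase. Outside that comparison, ωB97M-V/def2-TZVP, which benchmarks usually find more accurate, gives this step a barrier of 13.5 kcal/mol above the separated molecules and a reaction energy of -29.7 kcal/mol on the same geometries.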